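The forecaster could see the structures, the bonds that change, the level and the medium; the numbers of the calculation stayed hidden from it. The reaction as drawn is `COC(=O)[C:5](C)=[N+:9]=[N-:3].CC(C)C[C:4]#[CH:8]>>COC(=O)[C@@:5]1(C)[N:9]=[N:3][CH:8]=[C:4]1CC(C)C`.

As drawn, from left to right, this step is a 1,3-dipolar cycloaddition of a diazo compound to an alkyne.

Partner A is `COC(=O)[C:5](C)=[N+:9]=[N-:3]`, which bears N3, C5 and N9, and partner B is `[CH:8]#[C:4]CC(C)C`, which bears C4 and C8.

What do the structures show? In partner A, C5 carries a methyl group and the ester group and is joined to N9, and N3 is the terminal nitrogen. In partner B, C8 is the terminal alkyne carbon and C4 carries the isobutyl group. C5-C4 and N3-C8 are the two new bonds, and they close a five-membered ring of C5, N9, N3, C8 and C4. The product is drawn with a double bond between N9 and N3 and another between C8 and C4, and C5-N9 drops to a single bond.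

What barrier would the forecaster set on this? The forecaster reasoned that the ester group on C5 would lower the nucleophilicity of partner A and make it a sluggish partner. It argued that the alkyl-substituted partner B would carry no activating group either. The forecaster concluded that neither partner would push the frontier orbitals strongly together, and it judged the barrier from that.

How close would the new bonds come at the transition state? The forecaster expected C5-C4 to be the longer of the two contacts because it joins the two most substituted termini. The forecaster expected N3-C8 to be the shorter contact because it joins the terminal nitrogen to the terminal alkyne carbon.

What would the transition state look like as a whole? The forecaster reasoned that both contacts would remain well above a covalent bond and that the ring would be only partly closed. It concluded that the transition state would be central.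

How high is the climb, then? The level is ωB97M-V/def2-TZVP//B3LYP-D3(BJ)/def2-SVP in the gas phase, the energies are given in electronic energy and a barrier is counted from the complex of the two partners, unless something else is named. The calculation arrives at a barrier that comes to 23.8 kcal/mol in electronic energy above the complex of the two partners at ωB97M-V/def2-TZVP//B3LYP-D3(BJ)/def2-SVP in the gas phase. The blind forecast of 22.0 kcal/mol for the barrier in electronic energy above the complex of the two partners at ωB97M-V/def2-TZVP//B3LYP-D3(BJ)/def2-SVP in the gas phase turned out 1.8 kcal/mol too low, which counts as a hit.

And the step as a whole? The computed figure is a -43.1 kcal/mol reaction energy in electronic energy between the minima at the two ends of the path at ωB97M-V/def2-TZVP//B3LYP-D3(BJ)/def2-SVP in the gas phase.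

What kind of saddle point is this? The optimised structure has a single imaginary frequency of 475i cm-1. Of the stretching of the two forming bonds in the imaginary mode, C5-C4 makes up 53%. The transition state is s-trans: the non-reacting carbonyl group on C5 has its oxygen on the side of its bond to C5 away from the double bond C5-N9.

How long are the two contacts? For scale, the calculation has C5-C4 measuring 1.51 Å at the product end of the path and N3-C8 measuring 1.42 Å. The saddle point has C5-C4 measuring 2.29 Å at the transition state. The forecast of 2.40 Å for C5-C4 turned out 0.11 Å too long, which counts as a hit. On the other contact, the optimised geometry shows N3-C8 measuring 2.17 Å. The forecast of 2.22 Å for N3-C8 turned out 0.05 Å too long, which counts as a hit.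

Does charge pass between the partners on the way up? By bond order is meant the Wiberg bond order in the IAO basis, by charge the IAO charge, at B3LYP-D3(BJ)/def2-SVP. Partner A has given up 0.05 e of charge at the transition state, and partner B has taken up 0.05 e of charge at the transition state.

How far has the ring closed at the saddle point? The two forming bonds show a C5-C4 bond order of 0.28 at the transition state and an N3-C8 bond order of 0.32. Among the bonds of the partners themselves, the calculation has a C5-N9 bond order of 1.23, an N9-N3 bond order of 2.28 and a C4-C8 bond order of 2.51. On average the two forming bonds stand at 29% of their change in bond order. N3-C8 and C5-C4 are about equally far along at the transition state, with a synchronicity of 1.00 at the transition state. Along the path the bonds change in one stage. The blind forecast that the transition state would be central does not hold: the transition state is early.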